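A careful reader asks what stands on the page before asking for any number. The step as drawn is `C[C:6](=O)[C@@:5]1(C)[CH:8]=[CH:2][C:7](F)=[CH:3]1>>C[C:6](=O)[C@@H:8]1[C:5](C)=[CH:3][C:7](F)=[CH:2]1`. On the left, C5 is a ring carbon that carries a methyl group and an acetyl group, whose carbonyl carbon is C6. The ring neighbours of C5 are C8 and C3, each with one hydrogen. The fluorine stands on C7, which is bonded to C3 and to C2. On the right, the acetyl group stands on C8, and the methyl group is still on C5. So C6-C8 forms and C6-C5 breaks in the same step. C5-C3 and C2-C7 each rise to a double bond, while C8-C2 and C7-C3 each drop to a single bond.

The step drawn here, read from left to right, is a [1,5]-sigmatropic shift of an acyl group around a cyclopentadiene ring.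

What has to be known now? How high is the barrier of this shift, in which kind of energy, and counted from which point? The convention comes before the answer: the level is ωB97M-V/def2-TZVP//B3LYP-D3(BJ)/def2-SVP in the gas phase, the energies are given in electronic energy and a barrier is counted from the reactant at its lowest located minimum, unless something else is named. On that footing the step has a 22.0 kcal/mol barrier above the reactant at its lowest located minimum, in electronic energy at ωB97M-V/def2-TZVP//B3LYP-D3(BJ)/def2-SVP in the gas phase.

Is bare electronic energy the right quantity to quote? Zero-point energy is the energy of vibration that a molecule keeps even in its ground state. Once it is included, the step has a 21.2 kcal/mol barrier above the reactant at its lowest located minimum, in electronic energy with zero-point energy at ωB97M-V/def2-TZVP//B3LYP-D3(BJ)/def2-SVP in the gas phase.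

What happens with the thermal terms of enthalpy? The calculation arrives at a 20.9 kcal/mol barrier above the reactant at its lowest located minimum, in enthalpy at ωB97M-V/def2-TZVP//B3LYP-D3(BJ)/def2-SVP in the gas phase.

And the free energy, the figure a sceptic demands next? Here the step shows a 21.9 kcal/mol barrier above the reactant at its lowest located minimum, in free energy (harmonic, 1 atm) at ωB97M-V/def2-TZVP//B3LYP-D3(BJ)/def2-SVP in the gas phase.

How much depends on the treatment of the low modes? Their separate handling yields a 21.5 kcal/mol barrier above the reactant at its lowest located minimum, in free energy (low modes after Grimme, 1 atm) at ωB97M-V/def2-TZVP//B3LYP-D3(BJ)/def2-SVP in the gas phase.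

The standard state is still open. A change of standard state gives a 21.9 kcal/mol barrier above the reactant at its lowest located minimum, in free energy (harmonic, 1 M) at ωB97M-V/def2-TZVP//B3LYP-D3(BJ)/def2-SVP in the gas phase, and beside it stands a 21.5 kcal/mol barrier above the reactant at its lowest located minimum, in free energy (low modes after Grimme, 1 M) at ωB97M-V/def2-TZVP//B3LYP-D3(BJ)/def2-SVP in the gas phase.

From where else can the count begin? One molecule goes in and one comes out, so there are no separated partners to consider. The path has its own end, and from there the step shows a 22.0 kcal/mol barrier above the minimum at the reactant end of the path, in electronic energy at ωB97M-V/def2-TZVP//B3LYP-D3(BJ)/def2-SVP in the gas phase.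

Where does the step lead? The geometry calculation finds a reaction energy that comes to -3.2 kcal/mol between the minima at the two ends of the path, in electronic energy at B3LYP-D3(BJ)/def2-SVP in the gas phase. The step has a reaction energy that comes to -2.7 kcal/mol between the minima at the two ends of the path, in electronic energy at ωB97M-V/def2-TZVP//B3LYP-D3(BJ)/def2-SVP in the gas phase.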